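At the reactant end of the path there are two molecules and no bond yet between them. Written with labels on the reacting atoms, the step is `CC[C:6]#[N+:9][N-:5]C.CC[C:3]#[CH:4]>>CC[c:6]1[n:9][n:5](C)[cH:4][c:3]1CC`. The step drawn here, read from left to right, is a 1,3-dipolar cycloaddition of a nitrile imine to an alkyne.

Take the left-hand molecule atom by atom. An ethyl group sits on C6, C6 is drawn with a triple bond to N9, N9 carries the formal plus charge, and N5 beside it carries the formal minus charge and a methyl group. So the chain C6, N9, N5 is the three-atom unit of the reaction. The other molecule is a terminal alkyne: C3 carries an ethyl group, C4 carries the hydrogen, and C3-C4 is drawn as a triple bond.

Now read the right-hand side. The five atoms C6, N9, N5, C4 and C3 stand in one five-membered ring, and both formal charges are gone. C6 is bonded to C3 and N5 is bonded to C4, so two bonds form, C6-C3 and N5-C4, and no bond breaks. C6-N9 and C3-C4, both drawn triple on the left, are ring bonds on the right. The ethyl groups sit on neighbouring ring atoms, C6 and C3; the methyl group sits on N5, next to C4 with its hydrogen.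

Anyone planning to make this ring wants three things from the calculation: the height of the climb, its place on the path and the state of the two new bonds along the way. Here the level is B3LYP-D3(BJ)/def2-SVP in the gas phase, energies are told in electronic energy and a barrier is measured from the complex of the two partners, save where something else is named. Bond orders are Wiberg bond orders in the IAO basis.

The atom pairs to watch are C6-C3 and N5-C4, the two bonds that have to form: 3% into the stretch of the path in which the bonds change, the electronic energy at B3LYP-D3(BJ)/def2-SVP in the gas phase stands at 9.6 kcal/mol above the complex of the two partners; C6-C3 is 2.60 Å long (bond order 0.08), N5-C4 is 2.59 Å long (0.08).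

Where along this stretch does the transition state lie? The transition state comes at 20% of the stretch of the path in which the bonds change. How high is the climb to it? The climb comes out as an 11.7 kcal/mol barrier at B3LYP-D3(BJ)/def2-SVP in the gas phase, in electronic energy, above the complex of the two partners. Beside it stands a 13.0 kcal/mol barrier at ωB97M-V/def2-TZVP//B3LYP-D3(BJ)/def2-SVP in the gas phase, in electronic energy, above the complex of the two partners.

Is that transition state early or late in terms of the two new bonds? At the transition state the two forming bonds stand, on average, at 15% of their change in bond order; under 40% counts as early and over 60% as late, so it is early; the per cent of the stretch measures something else, the place on the way. Along the path the bonds change in one stage.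

What do C6-C3 and N5-C4 look like beyond the pass? 75% into the stretch of the path in which the bonds change, the electronic energy at B3LYP-D3(BJ)/def2-SVP in the gas phase stands at 47.8 kcal/mol below the complex of the two partners; C6-C3 is 1.62 Å long (bond order 1.03), N5-C4 is 1.77 Å long (0.93). From the point at 75% of that stretch the energy has 55.5 kcal/mol yet to fall to the minimum at the product end of the path. The calculation gives a reaction energy of -103.3 kcal/mol at B3LYP-D3(BJ)/def2-SVP in the gas phase, in electronic energy, between the minima at the two ends of the path.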